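The bonds to be made and broken are named by the labels of the reaction `COC(=O)CC[CH2:2][c:6]1[n:9][o:1][c:5](=O)[o:4]1>>COC(=O)CC[CH2:2][N:9]=[C:6]=[O:4].O=[C:5]=[O:1]`. As drawn, from left to right, this step is a loss of carbon dioxide from a dioxazolone to an isocyanate (the Lossen type). One bond forms, C2-N9, and three bonds break: C2-C6, N9-O1 and C5-O4. The reactant is a methyl ester with a chain of three methylene groups, and the last of these, C2, is attached to a five-membered ring. Going round that ring, the atoms are C6, N9, O1, C5 and O4, and O4 closes back onto C6. C6 bears the chain through C2, has a double bond to N9 and a single bond to O4. N9 carries no substituent and is joined to O1 by the only nitrogen-oxygen bond of the molecule. C5 stands between O1 and O4 and bears a third oxygen atom as a carbonyl group, so three oxygen atoms surround this carbon. Cutting N9-O1 and C5-O4 opens the ring at two places and separates C5 with its oxygen atoms from the rest. O1-C5 rises to a double bond, which gives carbon dioxide, the second product. In the other product C2 is attached to nitrogen in place of carbon, and C6-O4 rises to a double bond, so the chain ends in the cumulated unit running from N9 through C6 to O4. The methyl ester at the other end of the chain stands outside the bonds that change.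

Geometries from B3LYP-D3(BJ)/def2-SVP; on them electronic energies in the gas phase, barriers from the reactant at its lowest located minimum. Between M06-2X/def2-TZVP and ωB97M-V/def2-TZVP this step's barrier moves by -4.0 kcal/mol: from 47.8 kcal/mol to 43.8 kcal/mol. Among the 132 steps of its class computed alike the median move is -4.2 kcal/mol; between -4.8 kcal/mol and -3.6 kcal/mol lie eight of ten: this step lies inside that span. What to allow for on a next step of this class computed alike: 0.6 kcal/mol around the barrier at M06-2X/def2-TZVP with the class's median added, as in eight of ten or more of these steps. For this step too the sum came within the allowance: 43.6 kcal/mol, 0.2 kcal/mol from its barrier at ωB97M-V/def2-TZVP.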